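On seeing `C/[N:5]=[CH:7]/[CH:3]=[C:9](/C)[O:4][C:6](C)=O>>C[N:5](/[CH:7]=[CH:3]\[C:9](C)=[O:4])[C:6](C)=O`, the forecaster thought first of the lone pair on N5 swinging onto the acetyl carbonyl at C6. The step drawn here, read from left to right, is a 1,5-shift of an acyl group from oxygen to nitrogen. The atoms run in a chain from N5 through C7, C3, C9 and O4 to C6, with a methyl group on N5, another on C9, and the acetyl group on O4. N5-C6 forms and O4-C6 breaks. C7-C3 rises to a double bond and C9-O4 rises to a double bond, while N5-C7 drops to a single bond and C3-C9 drops to a single bond. So the acetyl group ends up on N5, and O4 ends as a ketone oxygen.

How hard should that be? The forecaster judged the imine nitrogen to be only a moderate nucleophile. It reasoned that the acetyl carbonyl was unactivated, so the attack should cost something. The forecaster thought the ring closed by the attack would be of comfortable size. It also thought the chain would already be planar and conjugated, and it judged the departing oxygen a reasonable leaving group. With no solvent present, charge at the tetrahedral carbon should go unstabilized, and that should add to the barrier. The forecaster inferred a figure for the barrier from these points.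

The shape of the transition state came next. The forecaster pictured C6 passing through a nearly tetrahedral geometry. It reasoned that this passage would put the transition state roughly midway, and it concluded that the position was central. The forecaster pictured N5-C6 as partly formed and O4-C6 as stretched past a normal ester single bond. Neither bond should be close to its final value.

The calculation locates a transition state with a single imaginary frequency of 314i cm-1. Barriers are counted from the minimum at the reactant end of the path; unless something else is named they are given in electronic energy with zero-point energy, in the gas phase, at B3LYP-D3(BJ)/def2-SVP. How high is the climb? Three figures lead up to the main one. The first is a barrier in electronic energy with zero-point energy above the minimum at the reactant end of the path at B3LYP/6-31G(d)//B3LYP-D3(BJ)/def2-SVP in the gas phase that comes to 9.5 kcal/mol. The second is a barrier in electronic energy with zero-point energy above the minimum at the reactant end of the path at M06-2X/def2-TZVP//B3LYP-D3(BJ)/def2-SVP in the gas phase that comes to 10.1 kcal/mol. The third is a barrier in electronic energy with zero-point energy above the minimum at the reactant end of the path at PBE0-D3(BJ)/def2-SVP//B3LYP-D3(BJ)/def2-SVP in the gas phase that comes to 6.0 kcal/mol. The main one is a barrier in electronic energy with zero-point energy above the minimum at the reactant end of the path at B3LYP-D3(BJ)/def2-SVP in the gas phase that comes to 7.6 kcal/mol. The blind forecast of 26.0 kcal/mol for the barrier in electronic energy with zero-point energy above the minimum at the reactant end of the path at B3LYP-D3(BJ)/def2-SVP in the gas phase lies 18.4 kcal/mol over the calculated value. Across the whole step the calculation has a reaction energy of -5.8 kcal/mol in electronic energy with zero-point energy between the minima at the two ends of the path at B3LYP-D3(BJ)/def2-SVP in the gas phase.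

Now the geometry. The ester bond begins with O4-C6 measuring 1.38 Å at the reactant end of the path. It then shows O4-C6 measuring 1.55 Å at the transition state. The forecast of 1.75 Å for O4-C6 is 0.20 Å longer than the calculated value. The new bond stands at N5-C6 measuring 1.86 Å. The forecast of 1.95 Å for N5-C6 is 0.09 Å longer than the calculated value and counts as a hit. The finished bond has N5-C6 measuring 1.41 Å at the product end of the path.

What does the motion over the saddle look like? N5-C6 makes up 81% of the stretching of the two forming and breaking bonds in the imaginary mode, and O4-C6 makes up 19% of the stretching of the two forming and breaking bonds in the imaginary mode.

Bond orders and charges fill in the rest. Bond orders are Wiberg bond orders in the IAO basis and charges are IAO charges. The two bonds being made and broken carry N5-C6 with a bond order of 0.45 at the transition state and O4-C6 with a bond order of 0.69. Along the chain come C7-C3 with a bond order of 1.24 and C9-O4 with a bond order of 1.22. The other two chain bonds carry N5-C7 with a bond order of 1.65 and C3-C9 with a bond order of 1.52. At the attacking nitrogen the charge goes from -0.28 e on N5 at the reactant end of the path to -0.19 e on N5 at the transition state. At the departing oxygen it goes from -0.33 e on O4 at the reactant end of the path to -0.36 e on O4 at the transition state. At the carbonyl carbon it goes from 0.54 e on C6 at the reactant end of the path to 0.51 e on C6 at the transition state.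

How far has the step come at the saddle? N5-C6 has covered 41% of the way to its product bond order, and O4-C6 has covered 30% of the way to its product bond order. The two forming and breaking bonds have made 35% of their change in bond order on average. The blind forecast that the transition state would be central does not hold: the transition state is early.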